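What changes at the labelled atoms in `[CH:7]#[N+:4][CH2-:3].CCOC(=O)C[C:1]#[CH:9]>>CCOC(=O)C[C:1]1=[CH:9][CH2:3][N:4]=[CH:7]1`, and what does the calculation give for the barrier of this step? As drawn, from left to right, this step is a 1,3-dipolar cycloaddition of a nitrile ylide to an alkyne. In the ylide `[CH:7]#[N+:4][CH2-:3]`, C7 carries one hydrogen and a triple bond to N4, which bears the formal positive charge; N4 is also bonded to C3, a methylene end with the formal negative charge. In the alkyne `CCOC(=O)C[C:1]#[CH:9]`, C9 is the terminal carbon with one hydrogen, and C1 carries a methylene group that links it to the carbonyl carbon of an ethyl ester. Two bonds form: C7-C1 joins the hydrogen-bearing carbon of the ylide to the substituted alkyne carbon, and C3-C9 joins the methylene end to the terminal alkyne carbon. C1-C9, triple in the alkyne, is double in the product `CCOC(=O)C[C:1]1=[CH:9][CH2:3][N:4]=[CH:7]1`. That product is neutral at every atom as drawn and holds a five-membered ring of C1, C9, C3, N4 and C7, whose carbon-nitrogen bond at C7 is double. The structures are the gas-phase ones throughout, and a solvent model is laid on them in single-point calculations; every barrier is taken from the separated molecules; all barriers rest on electronic energies from B3LYP-D3(BJ)/def2-SVP. This step's barrier is 4.8 kcal/mol in the gas phase and 7.9 kcal/mol in a conductor-like polarizable continuum model of acetonitrile; the shift with the change of medium is +3.1 kcal/mol. Among the steps counted for the class, 305 in all, eight of ten shifts lie from +1.1 kcal/mol to +2.6 kcal/mol, around a median of +1.8 kcal/mol; this step, itself counted, lies above that span. Where a further step of this class comes in, the estimate of the barrier in the conductor-like model of acetonitrile is the value in the gas phase plus 1.8 kcal/mol; that estimate has a margin of 0.8 kcal/mol, the span's greatest distance from the median; the margin takes up the spread of the shift: how near a continuum model comes to a real solvent is another matter. Worked through for this step, 4.8 kcal/mol plus 1.8 kcal/mol equals 6.6 kcal/mol, and the calculation in the conductor-like model of acetonitrile has 7.9 kcal/mol, a distance of 1.3 kcal/mol, outside the margin; without the 1.8 kcal/mol of the rule the gap is 3.1 kcal/mol.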